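Reading the drawn structures first. The diene `C/[CH:6]=[CH:3]/[CH:2]=[CH2:1]` carries a methyl group on C6, and C1 at the other end is a methylene end. The amide `CNC(=O)[CH:5]=[CH2:4]` carries the methylamide group on C5, and C4 is its methylene end.

Two bonds form, and the ends can pair in two ways. The meta paths close the ring through C1-C5 and C6-C4; the ortho paths close it through C1-C4 and C6-C5. Either way the product ring has six atoms, C2-C3 rises to a double bond, and C1-C2, C3-C6 and C4-C5 each drop to a single bond. In the meta products C4 stands between the carbons that bear the two groups; in the ortho products C5 and C6 are bonded to each other. Each connection then comes under two names, endo and exo, which gives four products: endo meta `CNC(=O)[C@H]1CC=C[C@@H](C)C1`, exo ortho `CNC(=O)[C@H]1CCC=C[C@@H]1C`, endo ortho `CNC(=O)[C@@H]1CCC=C[C@@H]1C`, exo meta `CNC(=O)[C@@H]1CC=C[C@@H](C)C1`. On each path the reacting atoms form a ring of six atoms at the transition state, with the amide carbonyl group s-cis to the C4-C5 double bond throughout.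

Open questions: how far has each new bond come at each transition state? How high is each barrier? Can the calculation separate the paths? How evenly do the two new bonds move on each path?

Convention for the bonds: by bond order is meant the Wiberg bond order in the IAO basis, at B3LYP-D3(BJ)/def2-SVP.

Take endo meta. C1-C5 has covered 31% of the way to its product bond order at the transition state of the endo meta path, and C6-C4 has covered 40% of the way to its product bond order. For the energies, energies are given in electronic energy at ωB97M-V/def2-TZVP//B3LYP-D3(BJ)/def2-SVP in the gas phase, unless something else is named, and a barrier is counted from the separated molecules. This transition state has an 18.4 kcal/mol barrier in electronic energy above the separated molecules at ωB97M-V/def2-TZVP//B3LYP-D3(BJ)/def2-SVP in the gas phase on the endo meta path. Its product comes with a reaction energy on the endo meta path of -45.3 kcal/mol in electronic energy between the separate, relaxed molecules of the two sides at ωB97M-V/def2-TZVP//B3LYP-D3(BJ)/def2-SVP in the gas phase.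

Now exo ortho, with the ends joined the other way. C1-C4 has covered 46% of the way to its product bond order at the transition state of the exo ortho path, and C6-C5 has covered 27% of the way to its product bond order. Here the calculation finds a 17.0 kcal/mol barrier in electronic energy above the separated molecules at ωB97M-V/def2-TZVP//B3LYP-D3(BJ)/def2-SVP in the gas phase on the exo ortho path. Its product comes with a reaction energy on the exo ortho path of -45.8 kcal/mol in electronic energy between the separate, relaxed molecules of the two sides at ωB97M-V/def2-TZVP//B3LYP-D3(BJ)/def2-SVP in the gas phase.

Endo ortho makes the same two bonds, C1-C4 and C6-C5. C1-C4 has covered 44% of the way to its product bond order at the transition state of the endo ortho path, and C6-C5 has covered 27% of the way to its product bond order. This path shows a 17.6 kcal/mol barrier in electronic energy above the separated molecules at ωB97M-V/def2-TZVP//B3LYP-D3(BJ)/def2-SVP in the gas phase on the endo ortho path. On the product side stands a reaction energy on the endo ortho path of -44.1 kcal/mol in electronic energy between the separate, relaxed molecules of the two sides at ωB97M-V/def2-TZVP//B3LYP-D3(BJ)/def2-SVP in the gas phase.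

Exo meta returns to C1-C5 and C6-C4. C1-C5 has covered 31% of the way to its product bond order at the transition state of the exo meta path, and C6-C4 has covered 41% of the way to its product bond order. This transition state has a 17.7 kcal/mol barrier in electronic energy above the separated molecules at ωB97M-V/def2-TZVP//B3LYP-D3(BJ)/def2-SVP in the gas phase on the exo meta path. On the product side stands a reaction energy on the exo meta path of -44.9 kcal/mol in electronic energy between the separate, relaxed molecules of the two sides at ωB97M-V/def2-TZVP//B3LYP-D3(BJ)/def2-SVP in the gas phase.

Can the ortho pair be told apart? For these two, the barrier in electronic energy above the separated molecules at ωB97M-V/def2-TZVP//B3LYP-D3(BJ)/def2-SVP in the gas phase of the exo ortho path and that of the endo ortho path lie 0.6 kcal/mol apart, which counts as about the same. The exo ortho path and the endo ortho path lie too close to name a winner.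

And the meta pair? The barrier in electronic energy above the separated molecules at ωB97M-V/def2-TZVP//B3LYP-D3(BJ)/def2-SVP in the gas phase on the endo meta path, 18.4 kcal/mol, and that on the exo meta path, 17.7 kcal/mol, are about the same. Across the fork, the barrier in electronic energy above the separated molecules at ωB97M-V/def2-TZVP//B3LYP-D3(BJ)/def2-SVP in the gas phase on the exo meta path, 17.7 kcal/mol, and that on the endo ortho path, 17.6 kcal/mol, are about the same. Exo against exo, the barrier in electronic energy above the separated molecules at ωB97M-V/def2-TZVP//B3LYP-D3(BJ)/def2-SVP in the gas phase of the exo ortho path and that of the exo meta path lie 0.7 kcal/mol apart, which counts as about the same. Endo meta against exo ortho: going from the endo meta path to the exo ortho path lowers the barrier in electronic energy above the separated molecules at ωB97M-V/def2-TZVP//B3LYP-D3(BJ)/def2-SVP in the gas phase by 1.4 kcal/mol, from 18.4 kcal/mol to 17.0 kcal/mol. Over all four paths the calculation has a range of 1.4 kcal/mol between the lowest and the highest value of the barrier in electronic energy above the separated molecules at ωB97M-V/def2-TZVP//B3LYP-D3(BJ)/def2-SVP in the gas phase in the series.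

Where do the transition states differ? On position along the path, the transition state is early in all four paths. On the balance of the two new bonds, in rising order of the synchronicity at the transition state: the exo ortho path, 0.74, and the endo ortho path, 0.76, about the same; the endo meta path, 0.86, and the exo meta path, 0.86, about the same. Inside exo ortho, at the transition state of the exo ortho path, C1-C4 is further along than C6-C5.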